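`CC(=O)[N-:4]/[N+:7](C)=[N:3]/C.Cl[C:1]#[CH:6]>>CC(=O)[N:4]1[N:7](C)[N:3](C)[C:1](Cl)=[CH:6]1`

`CC(=O)[N-:4]/[N+:7](C)=[N:3]/C.C[C:1]#[CH:6]>>CC(=O)[N:4]1[N:7](C)[N:3](C)[C:1](C)=[CH:6]1`

Taken from left to right as drawn, the one reaction is a 1,3-dipolar cycloaddition of an azimine to an alkyne and so is the other.

Both reactions have the same azimine on the left-hand side, an open chain of three nitrogen atoms. N3 carries a methyl group and is double-bonded to N7, which carries another methyl group and a formal positive charge; N7 is singly bonded to N4, which carries an acetyl group and a formal negative charge. The other molecule on each left-hand side is a terminal alkyne with the triple bond C1-C6, and C6 bears a hydrogen atom. On each right-hand side stands a single neutral molecule, a five-membered ring running N4, N7, N3, C1, C6. Two bonds are new there, the same two in both reactions: N3-C1 forms and N4-C6 forms, and these close the ring. N3-N7 drops to a single bond, the triple bond C1-C6 stands as a double bond in the ring, and the two formal charges are gone. No bond is lost outright. The one group that is changed sits on C1: a chlorine atom in the chloro member, a methyl group in the methyl member. On the left-hand side this group is attached to an alkyne carbon; on the right-hand side it is attached to a ring carbon bonded to N3. On both sides it stands directly on an atom whose bonds change.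

Neither the kind of energy nor the medium changes: each number is an electronic reaction energy in the gas phase; right-hand side less left-hand side, taken between the separate, relaxed molecules of the two sides: that is either member's reaction energy; lower means further towards the negative; at 1.0 kcal/mol or less apart, two reaction energies are too close to call; at neither level is a structure relaxed again: reactants and products stand as optimised at B3LYP-D3(BJ)/def2-SVP.

At B3LYP-D3(BJ)/def2-SVP the chloro member shows a reaction energy of -68.9 kcal/mol, the methyl member one of -66.1 kcal/mol: the chloro member is lower in reaction energy by 2.8 kcal/mol.

For the reaction energy at ωB97M-V/def2-TZVP the calculation returns -67.2 kcal/mol for the chloro member and -64.5 kcal/mol for the methyl member: a difference of 2.7 kcal/mol, and the chloro member lies lower.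

The difference, the methyl member's reaction energy less the chloro member's, is what a formal exchange would cost or give: the methyl member's reaction forwards together with the chloro member's backwards.

The shifts from B3LYP-D3(BJ)/def2-SVP to ωB97M-V/def2-TZVP are +1.7 kcal/mol (the chloro member) and +1.6 kcal/mol (the methyl member); the difference was +2.8 kcal/mol and becomes +2.7 kcal/mol: a change of 0.1 kcal/mol.

From 377 reactions of this class 570 pairs were formed and counted: this change of level shifts a reaction energy by 1.6 kcal/mol and the difference within a pair by 1.1 kcal/mol, median sizes; in eight pairs out of ten the difference changes by at most 2.0 kcal/mol; ranking is possible at B3LYP-D3(BJ)/def2-SVP for 447 pairs: at ωB97M-V/def2-TZVP the ranking comes out the same in 417, opposite in 1, too close to call in 29; this pair was itself counted.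

On a further pair from this class, the difference at B3LYP-D3(BJ)/def2-SVP serves as the estimate at ωB97M-V/def2-TZVP, to within 2.0 kcal/mol eight times out of ten; the ranking is kept in 417 of 447 ranked pairs; for a single reaction energy the median shift is 1.6 kcal/mol, above the difference's 1.1 kcal/mol yet under two times that; what is measured is the change of level, not the error of either level.

This pair's own difference changes by 0.1 kcal/mol between the two settings, within the rule's 2.0 kcal/mol; the ranking is the same both times: the chloro member lies lower at B3LYP-D3(BJ)/def2-SVP and at ωB97M-V/def2-TZVP.

How often such an estimate holds was counted on some computed cases of the class; for further cases it may hold less often.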